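`C/[CH:1]=[CH:9]/[CH:3]=[CH2:2].C[C:7](C=O)=[CH2:8]`

Six reacting atoms form the ring in which the bonds change: C1, C9, C3 and C2 come from the diene `C/[CH:1]=[CH:9]/[CH:3]=[CH2:2]`, and C7 and C8 come from the dienophile `C[C:7](C=O)=[CH2:8]`. Look at the ends of each partner, as anyone planning this reaction does. C1 carries a methyl group and C2 is a methylene end. C7 carries a methyl group and the formyl group, and C8 is a methylene end. Two bonds form, each joining an end of the diene to an end of the dienophile, and there are two ways to pair them up.

The ortho pairing is drawn here: `C/[CH:1]=[CH:9]/[CH:3]=[CH2:2].C[C:7](C=O)=[CH2:8]>>C[C@@H:1]1[CH:9]=[CH:3][CH2:2][CH2:8][C@@:7]1(C)C=O`. In it C1-C7 and C2-C8 form, and the two ring carbons that carry groups end up side by side. The meta pairing is drawn here: `C/[CH:1]=[CH:9]/[CH:3]=[CH2:2].C[C:7](C=O)=[CH2:8]>>C[C@@H:1]1[CH:9]=[CH:3][CH2:2][C@:7](C)(C=O)[CH2:8]1`. In it C2-C7 and C1-C8 form, and C8 stands between the two ring carbons that carry groups.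

Each pairing comes in two versions, endo and exo, named for the formyl group at the transition state: in endo it points towards the diene's two inner carbons, in exo away from them. That gives four products: exo ortho `C[C@@H:1]1[CH:9]=[CH:3][CH2:2][CH2:8][C@@:7]1(C)C=O`, endo meta `C[C@@H:1]1[CH:9]=[CH:3][CH2:2][C@:7](C)(C=O)[CH2:8]1`, endo ortho `C[C@@H:1]1[CH:9]=[CH:3][CH2:2][CH2:8][C@:7]1(C)C=O` and exo meta `C[C@H:1]1[CH:9]=[CH:3][CH2:2][C@:7](C)(C=O)[CH2:8]1`. On each path C3-C9 rises to a double bond, while C2-C3, C9-C1 and C8-C7 each drop to a single bond.

That leaves three questions. How far has each new bond come at the transition state? How high is each barrier? Do the pairing and the endo or exo version separate the four paths?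

By bond order is meant the Wiberg bond order in the IAO basis, at B3LYP-D3(BJ)/def2-SVP. Take the exo ortho path. C2-C8 has made 49% of its change in bond order at the transition state of the exo ortho path, and C1-C7 has made 19% of its change in bond order. To put a height on that saddle point, note that energies are given in electronic energy at ωB97M-V/def2-TZVP//B3LYP-D3(BJ)/def2-SVP in the gas phase and a barrier is counted from the separated molecules, unless something else is named. The calculation finds a barrier of 19.9 kcal/mol in electronic energy above the separated molecules at ωB97M-V/def2-TZVP//B3LYP-D3(BJ)/def2-SVP in the gas phase on the exo ortho path.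

Change both the pairing and the version, and we reach the endo meta path. C2-C7 has made 23% of its change in bond order at the transition state of the endo meta path, while C1-C8 has made 46% of its change in bond order. The computed climb is a barrier of 20.0 kcal/mol in electronic energy above the separated molecules at ωB97M-V/def2-TZVP//B3LYP-D3(BJ)/def2-SVP in the gas phase on the endo meta path.

Back on the ortho pairing, with the same two new bonds as the exo ortho path, stands the endo ortho path. C2-C8 has made 48% of its change in bond order at the transition state of the endo ortho path, and C1-C7 has made 17% of its change in bond order. That saddle point comes with a barrier of 19.1 kcal/mol in electronic energy above the separated molecules at ωB97M-V/def2-TZVP//B3LYP-D3(BJ)/def2-SVP in the gas phase on the endo ortho path.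

That leaves the exo meta path, on the meta pairing again. C2-C7 has made 25% of its change in bond order at the transition state of the exo meta path, and C1-C8 has made 46% of its change in bond order. Here we meet a barrier of 20.2 kcal/mol in electronic energy above the separated molecules at ωB97M-V/def2-TZVP//B3LYP-D3(BJ)/def2-SVP in the gas phase on the exo meta path.

Now set the two ortho paths side by side. The barrier in electronic energy above the separated molecules at ωB97M-V/def2-TZVP//B3LYP-D3(BJ)/def2-SVP in the gas phase of the exo ortho path and that of the endo ortho path lie 0.8 kcal/mol apart, which counts as about the same. The endo ortho path and the exo ortho path lie too close to name a winner. The series as a whole shows a range of 1.1 kcal/mol between the lowest and the highest value of the barrier in electronic energy above the separated molecules at ωB97M-V/def2-TZVP//B3LYP-D3(BJ)/def2-SVP in the gas phase in the series. Turning to the two meta paths, the barrier in electronic energy above the separated molecules at ωB97M-V/def2-TZVP//B3LYP-D3(BJ)/def2-SVP in the gas phase on the exo meta path, 20.2 kcal/mol, and that on the endo meta path, 20.0 kcal/mol, are about the same. Across the two exo paths, the barrier in electronic energy above the separated molecules at ωB97M-V/def2-TZVP//B3LYP-D3(BJ)/def2-SVP in the gas phase on the exo ortho path, 19.9 kcal/mol, and that on the exo meta path, 20.2 kcal/mol, are about the same. Across the two endo paths, the barrier in electronic energy above the separated molecules at ωB97M-V/def2-TZVP//B3LYP-D3(BJ)/def2-SVP in the gas phase of the endo meta path and that of the endo ortho path lie 0.9 kcal/mol apart, which counts as about the same.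

Beyond the saddle points come the products. The calculation puts there a reaction energy of -40.6 kcal/mol in electronic energy between the separate, relaxed molecules of the two sides at ωB97M-V/def2-TZVP//B3LYP-D3(BJ)/def2-SVP in the gas phase on the exo ortho path. Next comes a reaction energy of -41.1 kcal/mol in electronic energy between the separate, relaxed molecules of the two sides at ωB97M-V/def2-TZVP//B3LYP-D3(BJ)/def2-SVP in the gas phase on the endo meta path. Beside it stands a reaction energy of -40.0 kcal/mol in electronic energy between the separate, relaxed molecules of the two sides at ωB97M-V/def2-TZVP//B3LYP-D3(BJ)/def2-SVP in the gas phase on the endo ortho path. The fourth product brings a reaction energy of -41.6 kcal/mol in electronic energy between the separate, relaxed molecules of the two sides at ωB97M-V/def2-TZVP//B3LYP-D3(BJ)/def2-SVP in the gas phase on the exo meta path.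

Back to the saddle points themselves. Where on the path do they stand? The transition state is early in all four paths. Which new bond has come further in each pairing? For the ortho pairing, at the transition state of the endo ortho path, C1-C7 is less advanced than C2-C8, and at the transition state of the exo ortho path, C1-C7 is less advanced than C2-C8. For the meta pairing, at the transition state of the exo meta path, C2-C7 is less advanced than C1-C8, and C1-C8 is further along than C2-C7 at the transition state of the endo meta path. How evenly do the two new bonds progress on each path? In rising order of the synchronicity at the transition state: the endo ortho path, 0.52, and the exo ortho path, 0.56, about the same; the endo meta path, 0.67, and the exo meta path, 0.70, about the same.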